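`O[CH3:5].C[C:1](N)=[O:2]`

Four named atoms, C1, O2, C5 and H5, carry every bond to be made and broken in `O[CH3:5].C[C:1](N)=[O:2]>>C[C:1](N)([OH:2])[CH2:5]O`. Sorted by what happens to the bonds, this step stands with steps that start from two molecules, from a public data set, recomputed at one level, in which likewise a carbon-carbon bond forms, a hydrogen-oxygen bond forms, a carbon-hydrogen bond breaks and a carbon-oxygen double bond becomes a single bond. For the class it counts which bonds change and which of them share an atom, nothing else in the molecules; no member has more than 10 non-hydrogen atoms. One reactant, `O[CH3:5]`, is methanol. Its carbon C5 bears a hydroxyl group, two further hydrogens and H5. The other reactant, `C[C:1](N)=[O:2]`, is acetamide, a primary amide. Its carbonyl carbon C1 bears a methyl group and an amino group and is double-bonded to O2, and O2 bears no other atom. The C5-H5 bond breaks. The former H5 is bound to O2 through the new H5-O2 bond, and C5 is joined to C1 through the new C5-C1 bond. The C1-O2 bond drops to a single bond. At the saddle point C1, O2, H5 and C5 form a ring of four atoms. The product is `C[C:1](N)([OH:2])[CH2:5]O`, and its new carbon-carbon bond is C5-C1: C1 now bears the methyl group, the amino group, the hydroxyl group of O2 and C5, while C5 now bears its hydroxyl group, two hydrogens and C1. One level throughout, B3LYP-D3(BJ)/def2-SVP, gas phase, geometries and harmonic frequencies included; in this class two molecules meet at the saddle point; each barrier is taken from the separated molecules. Zero-point energy is what a molecule's vibrations keep at absolute zero; a barrier takes in its change from starting point to saddle point. A correction of -1.8 kcal/mol leads from this step's barrier of 73.7 kcal/mol in electronic energy to 71.9 kcal/mol with zero-point energy. Over 86 counted steps of the class: a median correction of -2.0 kcal/mol, -2.9 kcal/mol to -1.0 kcal/mol for four in five; this step's correction lies inside that range. A margin of 1.0 kcal/mol around the electronic barrier less 2.0 kcal/mol took in at least four in five of these steps: keep it for a further step. Checked on this step itself: 71.7 kcal/mol from the rule, 71.9 kcal/mol from the calculation, a distance of 0.2 kcal/mol, inside the margin.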